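The forecaster could see the drawn structures and the bonds that change; it could see no number of the calculation. Drawn with labels, the step is `c1c(c2[c:5](OCO2)[cH:2][cH:6]1)S(N1CCC(N2CCC(CC2)C)CC1)(=O)=O.F[C:8](F)F>>F[C:8](F)([C@H:2]1[C:5]2OCOC2=C(C=[CH:6]1)S(N1CCC(CC1)N1CCC(CC1)C)(=O)=O)F`. The step is an addition of a small carbon radical to a ring carbon of a six-membered aromatic ring. The substrate carries a sulfonyl group on a six-membered ring, and that ring shares an edge with a five-membered ring holding two oxygens. C2 is a ring carbon bearing one hydrogen, bonded to C6 and to C5, and C5 bears one of the ring oxygens. The radical carbon is C8, with its three fluorines. In the product C2 bears one hydrogen and the trifluoromethyl group. C2-C8 forms as the new bond, and C2-C5 and C6-C2 each drop to a single bond.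

The forecaster reasoned that the electrophilic radical would find a favourable position at C2. It reasoned that the unpaired electron would spread over C5, C6 and the sulfonyl-bearing carbon. The forecaster expected the dioxole oxygens to suit an electron-poor radical, and it expected the sulfonyl group to offset this polar help only slightly. The forecaster judged the radical reactive and the addition exothermic, so it concluded that the transition state should be early. The forecaster expected the free-energy barrier to come mainly from the cost of bringing two separate species together at the standard state. It reasoned that soft modes would recover the lost translational and rotational entropy only in part. The forecaster inferred that an early transition state should leave the forming bond long, well beyond a normal single bond.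

Values are gas-phase free energy (298 K, 1 atm, low modes treated after Grimme), counted from the separate molecules. Both geometries and energies come from OrbMol v2 (a neural network potential).

For the ring bonds at C2, the calculation returns C2-C5 measuring 1.37 Å at the path's start and a C6-C2 distance of 1.40 Å at the reactant end. The same two bonds and the new one then appear as a C2-C5 distance of 1.48 Å in the path's last minimum, a C6-C2 distance of 1.51 Å at the product end of the path and a C2-C8 distance of 1.53 Å at the product end. The structure in between has C2-C5 measuring 1.39 Å in the transition structure, a C6-C2 distance of 1.42 Å at the saddle point and a C2-C8 distance of 2.22 Å at the transition state. The forecast of 2.30 Å for C2-C8 came out 0.08 Å too long. Overall the step has a reaction energy that comes to -11.5 kcal/mol between the isolated, relaxed molecules of the two sides. For the addition itself, the calculation arrives at a barrier of 14.6 kcal/mol. The blind forecast of 10.5 kcal/mol for the barrier proved 4.1 kcal/mol too low. The path was followed from one initial conformer. The potential imitates ωB97M-V in def2-TZVPD. To match DFT on like steps, the energy of the separated reactants was raised by four tenths of a kcal/mol.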